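In `Br[C:3]#[N+:7][O-:8].COC[CH:4]=[CH2:9]>>COC[C@H:4]1[C:3](Br)=[N:7][O:8][CH2:9]1`, a bromine sits directly on C3, the carbon of the nitrile oxide, and a methoxymethyl group sits on C4, the inner carbon of the alkene. The step drawn here, read from left to right, is a 1,3-dipolar cycloaddition of a nitrile oxide to an alkene.

The first partner is bromonitrile oxide, a chain of three heavy atoms, C3, N7 and O8, that carries bromine at its carbon end. C3 is triple-bonded to N7, N7 bears a formal positive charge, and O8, bonded to N7, bears a formal negative charge. The second partner is allyl methyl ether, a terminal alkene. Its C4 bears one hydrogen and the methoxymethyl group, and its C9 is a methylene end with two hydrogens. The ether oxygen is bonded to the carbon attached to C4 and to a methyl group; neither that oxygen nor its two carbons are reacting atoms, and the bromine takes part in no drawn bond change either.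

Two bonds form. C3-C4 joins the carbon end of the nitrile oxide to the alkene carbon that bears the substituent, and O8-C9 joins the oxygen end to the methylene end. C3-N7 drops from a triple to a double bond, and C4-C9 drops to a single bond. At the saddle point, the reacting atoms C3, C4, C9, O8 and N7 form a ring of five atoms.

The product is neutral at N7 and O8 and holds a new five-membered ring closed by the two new bonds. In it, C3 bears the bromine and a double bond to N7, C4 is a stereocentre with its hydrogen and the methoxymethyl group, and C9 is a ring methylene bonded to O8.

Counted from the separated molecules: electronic energies, gas phase, geometries from B3LYP-D3(BJ)/def2-SVP throughout. 5.9 kcal/mol at B3LYP-D3(BJ)/def2-SVP, 7.8 kcal/mol at B3LYP-D3(BJ)/def2-TZVP: this step's barrier moves by +1.9 kcal/mol between the two. Its class, 1,453 steps computed alike, has a median of +2.9 kcal/mol for that change, with eight of ten from +2.1 kcal/mol to +4.0 kcal/mol: this step lies under the lower end of that span. Add the class's median to a barrier at B3LYP-D3(BJ)/def2-SVP: in eight of ten or more of these steps the sum lay within 1.1 kcal/mol of the barrier at B3LYP-D3(BJ)/def2-TZVP; on a next step of the class allow for as much. For this step too the sum came within the allowance: 8.8 kcal/mol, 1.0 kcal/mol from its barrier at B3LYP-D3(BJ)/def2-TZVP.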